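Across `FC(F)(F)[C@@H:9]([CH:2]=[CH2:3])[O:7][C:1](C(F)(F)F)=[NH:8]>>FC(F)(F)/[CH:9]=[CH:2]/[CH2:3][NH:8][C:1](C(F)(F)F)=[O:7]`, the bond to be made is N8-C3 and the bond to be broken is O7-C9. The step drawn here, read from left to right, is a [3,3]-sigmatropic rearrangement of an allylic imidate to an amide (the Overman type).

The reactant `[CH2:3]=[CH:2][C@@H:9]([O:7][C:1](=[NH:8])C(F)(F)F)C(F)(F)F` is an imidate. C1 is double-bonded to N8 and single-bonded to O7, and it carries a trifluoromethyl group. N8 bears one hydrogen. O7 links C1 to C9, a stereocentre that bears one hydrogen, another trifluoromethyl group and the vinyl group made up of C2 and C3. C2 bears one hydrogen, and C3, the methylene end, bears two. Read along the chain, the six reacting atoms run N8, C1, O7, C9, C2, C3, with a double bond at each end of the chain. The two ends, N8 and C3, are the atoms of the new bond. In the middle of the chain, O7-C9 breaks.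

Four other bonds change in the same step. C1-O7 rises to a double bond and N8-C1 drops to a single bond, which turns the imidate unit into the amide `[O:7]=[C:1]([NH:8][CH2:3]/[CH:2]=[CH:9]/C(F)(F)F)C(F)(F)F`. C9-C2 rises to a double bond and C2-C3 drops to a single bond, which moves the alkene to the far side of the chain. O7 is now a carbonyl oxygen on C1. N8 bears C1, C3 and its hydrogen. C3 is a methylene group between N8 and C2. C9 keeps its trifluoromethyl group and its hydrogen, and that group stands trans to C3 across the new double bond. At the saddle point C1, O7, C9, C2, C3 and N8 form a ring of six atoms in a chair shape.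

Barriers from the reactant at its lowest located minimum, in electronic energy, in the gas phase, on geometries optimised at B3LYP-D3(BJ)/def2-SVP. Between M06-2X/def2-TZVP and ωB97M-V/def2-TZVP this step's barrier moves by -1.3 kcal/mol: from 40.0 kcal/mol to 38.7 kcal/mol. Eight of ten of the 85 steps of its class computed alike show a move between -3.0 kcal/mol and -1.4 kcal/mol, with a median of -2.1 kcal/mol: this step lies over the upper end of that span. A next step of this class computed alike: its barrier at M06-2X/def2-TZVP plus the class's median, give or take 0.9 kcal/mol, is what to expect at ωB97M-V/def2-TZVP: it held in eight of ten or more of these steps. For this step the sum is 37.9 kcal/mol and the barrier at ωB97M-V/def2-TZVP 38.7 kcal/mol: 0.8 kcal/mol apart, within the allowance; the allowance is the longer of the span's two sides, so a step beyond the span's nearer end can still lie within the allowance; with nothing added the two barriers lie 1.3 kcal/mol apart; this step is one of the 85 steps counted.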